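Rings first, in reply to your question about what turns here and at what cost: a benzene ring is fused along one edge to a saturated ring holding an oxygen and a nitrogen, and a single bond ties that benzene ring to a second benzene ring bearing chlorine and methoxy. Here it is: `c12c(cc(-c3ccc(OC)c(c3)Cl)cc2OC)[CH2:4][N:1]([CH2:7]CO1)[C:5](=[O:3])[O:6][CH3:2]`. The fused benzene ring has its own methoxy group, beside the carbon that carries the ring oxygen. The nitrogen, N1, sits in the saturated ring between C4, a methylene attached to the fused benzene ring, and C7, a methylene leading through another methylene to the ring oxygen. Its third bond leaves the ring for C5, which holds the carbonyl oxygen O3 and also O6, and O6 carries the methyl group C2.

The motion is a rotation about the carbon-nitrogen bond in a carbamate. The axis is C5-N1, with O3 and O6 swinging as one head about it against the ring that holds C4 and C7. No bond forms or breaks on the way, and the start and end are drawn alike. We read the shape at the first minimum, the transition state and the second minimum. Structures and energies were taken from OrbMol v2, a neural network potential.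

The drawing leaves several things open. Which ring neighbour of N1 faces O3 at each end? Does N1 stay flat at the top, or does it fold? Does the axis bond stretch, and do the other bonds at C5 follow? How high is the top, and do the ends differ in energy?

Take the ring neighbours first. C7 and C4 trade places: C7 is on the side of O3 in the first minimum, C4 in the second minimum. At the transition state the torsion O3-C5-N1-C7 comes to 65°; it is about -5° in the first minimum and about 175° in the second minimum. The torsion angle O3-C5-N1-C4 moves from about -175° in the first minimum to -65° in the transition state and to about 5° in the second minimum. At the transition state both groups on N1 lean toward O3, one on each face of the carbonyl plane.

Now look at the nitrogen. The angle sum at N1 moves from 359° through about 335° in the transition structure to 359°.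

Then come the bonds at C5. C5-N1 goes from 1.36 Å in the first minimum to 1.42 Å at the transition state and to 1.36 Å in the second minimum. C5-O3 keeps the value 1.21 Å from start to end. At the transition state C5-O6 measures 1.33 Å; it is 1.35 Å in the first minimum and 1.35 Å in the second minimum. Last, look along the methyl side. The departure from flat about O6-C5 keeps the value about 0° from start to end.

The potential imitates ωB97M-V with def2-TZVPD. Now the energies. Gas-phase electronic energy is meant, measured from the starting minimum. The path climbs to a saddle point 16.7 kcal/mol above the start. The path was followed from one starting conformer. End minus start is 0.4 kcal/mol, too little to call one the lower. Just one of the two paths over the top was followed.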